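What happens in `C/[CH:9]=[CH:2]\[C:4](=[O:5])[N:3](C)N>>C[CH:9]([CH:2]=[C:4]=[O:5])[N:3](C)N`, and what does the barrier of this step say about a next step of its class?

The bond N3-C9 has to be made and the bond N3-C4 has to be broken. Steps of two public data sets, computed anew, with the same pattern of forming, breaking and order-changing bonds between the same elements make up its class.

Look at the reactant as drawn. It is one neutral open-chain molecule, a hydrazide. C4 is the carbonyl carbon: it carries O5 by a double bond, and N3 and C2 by single bonds. N3 is the amide nitrogen, and besides C4 it bears a methyl group and an amino group. C2 and C9 are joined by a double bond. Each of these two carbons carries one hydrogen, and C9 carries a methyl group as well. Across that double bond, the methyl group on C9 and the carbonyl carbon C4 stand cis.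

Now follow the chain from one end of the change to the other: N3 sits on C4, C4 sits on C2, and C2 sits on C9. So N3 leaves C4 and ends up on C9, two carbons along, and it keeps its methyl group and its amino group. One bond forms and one bond breaks. C2-C9 drops to a single bond, and C4-C2 rises to a double bond. The hydrogens on C2 and C9 stay where they are, and the product is an isomer of the reactant.

What is new in the product is the ketene unit: C4 now bears two double bonds, to C2 and to O5. C9 now bears N3 beside its methyl group, its hydrogen and C2.

At the saddle point, four of the five labelled atoms form a ring, and a bond that changes only in its computed order, C4-O5, lies outside it.

Both barriers are electronic energies in the gas phase, counted from the minimum at the reactant end of the path, on geometries from B3LYP-D3(BJ)/def2-SVP.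

-1.4 kcal/mol: by so much this step's barrier moves from M06-2X/def2-TZVP, 58.4 kcal/mol, to ωB97M-V/def2-TZVP, 57.0 kcal/mol.

The 181 steps of its class computed alike show -1.5 kcal/mol in the median for that change, eight of ten between -2.2 kcal/mol and -0.9 kcal/mol: this step lies inside that span.

Add the class's median to a barrier at M06-2X/def2-TZVP: in eight of ten or more of these steps the sum lay within 0.7 kcal/mol of the barrier at ωB97M-V/def2-TZVP; on a next step of the class allow for as much.

This step's own sum, 56.9 kcal/mol, misses its barrier at ωB97M-V/def2-TZVP by 0.1 kcal/mol: within the allowance; without the median added the miss is 1.4 kcal/mol; this step is one of the 181 steps counted.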